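Let us start with what stands on the board. The reactant is `CC(=O)CC(N)(N)CO`, with labels `C[C:8](C[C:6](N)([NH2:2])[CH2:3]O)=[O:7]`. C6 carries two amino groups, one of them N2 with its hydrogen H2, and it carries the hydroxymethyl carbon C3. A methylene group links C6 to the ketone carbon C8, which bears a methyl group and the carbonyl oxygen O7. The product is `[H]/[N:2]=[C:6](\N)C[C:8](C)([OH:7])[CH2:3]O`. There C3 sits on C8, the former H2 sits on O7, and N2 is drawn doubly bonded to C6.

We read off the changes. C6-C3 breaks and C3-C8 forms. N2-H2 breaks and O7-H2 forms. C6-N2 rises to a double bond, and C8-O7 drops to a single bond. The reacting atoms H2, N2, C6, C3, C8 and O7 form a ring of six atoms at the transition state.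

What would one expect from the drawing alone? The forecaster reasoned that a carbon migrates poorly in such a cyclic transfer, so the barrier should be high. It reasoned that the directional orbital on carbon could not bridge two centres as easily as a hydrogen does. The forecaster pictured the lone pair on N2 as the engine of the cleavage, and it expected C3 to leave C6 as a carbanion-like fragment that would then attack C8. The forecaster expected C6-C3 to lengthen first, and it expected H2 to stay mostly on N2 until C3-C8 closes. The transition state should then lie midway along the coordinate. The path was expected to show two stages, with heterolysis of C6-C3 to come first and carbon-carbon bond formation with proton delivery to come second. The forecaster judged the reaction near neutral in energy, so that the carbon transfer alone should set the barrier.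

Now we walk the path, and we fix our conventions as we go. For the energies: unless something else is named, an energy here is an electronic energy at B3LYP-D3(BJ)/def2-SVP in the gas phase, and a barrier is counted from the minimum at the reactant end of the path. For the bonds: by bond order is meant the Wiberg bond order in the IAO basis, by charge the IAO charge.

We look at the top of the path and ask where C3 stands between its two carbon neighbours, and on which side H2 sits. In the calculation, at 47% of the stretch of the path in which the bonds change the electronic energy at B3LYP-D3(BJ)/def2-SVP in the gas phase is 58.8 kcal/mol above the minimum at the reactant end of the path, with C3-C8 at 2.19 Å (bond order 0.36), O7-H2 at 1.72 Å (0.12), C6-C3 at 2.38 Å (0.26), N2-H2 at 1.05 Å (0.77). This is the saddle point itself: the transition state comes at 47% of the stretch of the path in which the bonds change. On its position, the blind forecast that the transition state would be central does not hold: judged by how far the bond changes have come, the transition state is early.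

How high is that? The path's own level yields a barrier in electronic energy above the minimum at the reactant end of the path at B3LYP-D3(BJ)/def2-SVP in the gas phase that comes to 58.8 kcal/mol. A single-point energy on the same geometry yields a barrier in electronic energy above the minimum at the reactant end of the path at ωB97M-V/def2-TZVP//B3LYP-D3(BJ)/def2-SVP in the gas phase that comes to 67.0 kcal/mol. As to the height, the blind forecast of 47.0 kcal/mol for the barrier in electronic energy above the minimum at the reactant end of the path at B3LYP-D3(BJ)/def2-SVP in the gas phase was 11.8 kcal/mol too low.

Past the top, the atom to watch is H2, between N2 and O7. We also keep an eye on the contact of C3 with C6. Further on, at 76% of the stretch of the path in which the bonds change the electronic energy at B3LYP-D3(BJ)/def2-SVP in the gas phase is 42.3 kcal/mol above the minimum at the reactant end of the path, with C3-C8 at 1.89 Å (bond order 0.76), O7-H2 at 1.32 Å (0.40), C6-C3 at 2.59 Å (0.02), N2-H2 at 1.25 Å (0.49).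

What remains is the sequence of the bond changes. For the carbon-carbon bond that breaks, C6-C3 reaches half of its change at 33% of the stretch of the path in which the bonds change. For the proton's new bond, O7-H2 reaches half of its change at 76% of that stretch, and along the path N2-H2 and O7-H2 change together. Concerning sequence, the blind forecast that C6-C3 would change before O7-H2 along the path holds: along the path C6-C3 changes before O7-H2. The forecast that the path would run in two stages does not hold: along the path the bonds change in one stage.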